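The ring to watch in `C[C:1](C)=[S+:6][O-:7].CC[C:9]#[C:8]C(=O)OC>>CC[C:9]1=[C:8](C(=O)OC)[O:7][S:6][C:1]1(C)C` holds five atoms at the saddle point: C1, S6 and O7 from the sulfur compound, C8 and C9 from the alkyne. Take the sulfur compound as drawn. S6 stands in the middle of a three-atom chain, with a formal plus charge, a double bond to C1 and a single bond to O7, which carries a formal minus charge. C1 has two methyl groups besides S6. The alkyne has a triple bond between C9 and C8; C9 bears an ethyl group and C8 bears the methyl ester group.

The chain has two ends, C1 and O7, and the triple bond has two carbons, so each end of the chain can take one of them. The product as drawn says which goes where: C1 is bonded to C9, the ethyl-bearing carbon, and O7 is bonded to C8, the ester-bearing carbon. Two bonds form in this step: C1-C9 and O7-C8. C1-S6 drops to a single bond, and C9-C8 drops to a double bond. S6-O7 is drawn as a single bond on both sides of the arrow. The formal charges on S6 and O7 are gone in the product, where S6 has two single bonds, one to C1 and one to O7. C1 now has four single bonds, to its two methyl groups, to S6 and to C9. The drawn ring of the product runs from C9 to C8, O7, S6, C1 and back to C9, with the double bond between C9 and C8 inside it, the ethyl group on C9 and the ester group on C8.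

Each number in a solvent rests on single points at the gas-phase geometries, in electronic energy at B3LYP-D3(BJ)/def2-SVP, and is set against the gas phase; the barrier is counted from the complex of the two partners; up to 0.5 kcal/mol counts as about the same. The calculation gives this ring closure a barrier of 22.1 kcal/mol in the gas phase. Acetonitrile raises the barrier by 0.9 kcal/mol in the conductor-like model and raises it by 0.8 kcal/mol in SMD. Toluene raises the barrier by 0.4 kcal/mol in the conductor-like model and raises it by 0.5 kcal/mol in SMD: both count as about the same as in the gas phase. In the conductor-like model the barrier comes out about the same in acetonitrile and in toluene: 0.5 kcal/mol apart. The charges are IAO charges. The labelled atoms are C1, S6 and O7 of the sulfur compound and C8 and C9 of the alkyne: C1-C9 and O7-C8 form, C1-S6 drops to a single bond and C9-C8 drops to a double bond. The labelled atoms bear 0.41 e less charge, whatever its sign, at the transition state than at the reactant end of the path. In every 100 steps computed alike whose labelled atoms bear over 0.10 e less charge, signs aside, at the transition state, acetonitrile in the conductor-like model lowers the barrier in 31, raises it in 33 and leaves it about the same in 36: this step belongs to the 33 with the higher barrier; in SMD acetonitrile raises this step's barrier. B3LYP-D3(BJ)/def2-SVP puts this step's gas-phase barrier too low: on the same geometries ωB97M-V/def2-TZVP gives 29.2 kcal/mol.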